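`O=c1o[c:6](C(F)(F)F)[cH:3][cH:10][cH:4]1.CO[C:2]#[CH:1]>>CO[C:2]1=[CH:1][C@@:6]2(C(F)(F)F)OC(=O)[C@@H:4]1[CH:10]=[CH:3]2`

`CO[c:6]1[cH:3][cH:10][cH:4]c(=O)[o:9]1.CO[C:2]#[CH:1]>>CO[C@@:6]12[CH:3]=[CH:10][C@@H:4](C(=O)[O:9]1)[C:2](OC)=[CH:1]2`

The two reactions drawn here belong to one class: read from left to right, each is a Diels-Alder reaction of a 2-pyrone with an alkyne.

One thing differs between the two drawings: the group on C6 of the pyrone is a trifluoromethyl group in the trifluoromethyl member and a methoxy group in the methoxy member. Everything else is shared. The pyrone is a six-membered ring of five carbons and one oxygen, with a carbonyl carbon bonded to that ring oxygen. Going on around the ring from the oxygen come C6, C3, C10 and C4, and C4 closes back onto the carbonyl carbon. The partner is the same alkyne in both members: C2 carries its own methoxy group and C1 carries a hydrogen. The four-carbon diene of the pyrone, C6 through C4, meets the triple bond. Two bonds form, C4-C2 and C6-C1, and no bond breaks. C10-C3 rises to a double bond, C3-C6 and C4-C10 drop to single bonds, and C2-C1 ends as a double bond. The changed group sits directly on C6, an atom that gains a bond to C1. Each product is a bridged bicyclic lactone: C4 and C6 are the bridgeheads, linked by three two-atom bridges, namely C10-C3, C2-C1, and the carbonyl carbon with the ring oxygen. C6 keeps the changed group in the product, and the methoxy group on C2 stands next to C4.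

All barriers here are electronic energies in the gas phase; the two barriers have one kind of zero: the separated molecules; one set of geometries, from B3LYP-D3(BJ)/def2-SVP, serves both levels; at 1.0 kcal/mol or less a gap counts as too close to call. At B3LYP/def2-SVP the barrier is 25.3 kcal/mol for the trifluoromethyl member and 27.5 kcal/mol for the methoxy member, a gap of 2.2 kcal/mol with the trifluoromethyl member as the lower. The trifluoromethyl member's barrier stands at 16.8 kcal/mol and the methoxy member's at 18.9 kcal/mol at B3LYP-D3(BJ)/def2-SVP: the trifluoromethyl member has the lower one, by 2.1 kcal/mol. Set against B3LYP/def2-SVP, B3LYP-D3(BJ)/def2-SVP moves the trifluoromethyl member's barrier by -8.5 kcal/mol and the methoxy member's by -8.6 kcal/mol; the gap between the two, counted as the methoxy member's barrier less the trifluoromethyl member's, changes from +2.2 kcal/mol to +2.1 kcal/mol, by 0.1 kcal/mol. With 533 pairs of 315 reactions of this class counted, a single barrier moves by a median of 9.3 kcal/mol, the gap of a pair by a median of 0.9 kcal/mol, signs left aside; eight of ten gaps keep within 2.0 kcal/mol; among the 329 pairs with a called gap at B3LYP/def2-SVP the order is the same at B3LYP-D3(BJ)/def2-SVP for 238, the other way round for 6 and too close to call for 85; this pair is one of those counted. Where a further pair of the class comes in, the gap at B3LYP-D3(BJ)/def2-SVP is usually found within 2.0 kcal/mol of the gap at B3LYP/def2-SVP; the barriers themselves move at least twice as far: 9.3 kcal/mol in the median against 0.9 kcal/mol; none of these numbers says how accurate either level is. This pair's gap moves by 0.1 kcal/mol, within the 2.0 kcal/mol that eight of ten keep; the pair's order holds: the trifluoromethyl member has the lower barrier at B3LYP/def2-SVP and at B3LYP-D3(BJ)/def2-SVP.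

How often such an estimate holds was counted on some computed cases of the class; for further cases it may hold less often.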